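Notes to self on a pair that differs in one group. Start with the drawn structures. The hydrogen member is `N[c:7]1[cH:6][n:4][nH][c:1]1O`, the methyl member is `C[c:6]1[n:4][nH][c:1](O)[c:7]1N`. Both are five-membered rings with two adjacent nitrogens. C1 carries the hydroxyl group, C7 carries the amino group, and C6 sits between C7 and N4. The group that varies is on C6: a hydrogen in one ring, a methyl in the other. C6 itself takes part in no new bond, but it is directly attached to N4, which does.

The step as drawn for the hydrogen member is `N[c:7]1[cH:6][n:4][nH][c:1]1O>>N[C:7]1=[CH:6][N:4]2N[C:1]21O`. Across the ring, C1-N4 forms. That closes a three-membered ring made of C1, N4 and the nitrogen that bears a hydrogen, fused to a four-membered ring. The product of the methyl member is `CC1=C(N)C2(O)NN12`.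

What would one expect from the structures alone? The forecaster reasoned that the main cost is shared by both members and that the group on C6 could only tune it. It thought that N4 would take on partial positive character as it bonds to C1, and that a methyl next door would donate weakly toward it. The forecaster argued that a methyl should also stabilise the double bond developing at C6. It reasoned that the methyl would help the transition state more than the starting ring. The methyl was expected to stay clear of the forming bond. The expected outcome was an advantage for the methyl member by a small margin.

Convention for the energies: unless something else is named, an energy here is an electronic energy at ωB97M-V/def2-TZVP on geometries from B3LYP-D3(BJ)/def2-SVP in the gas phase, and a barrier is counted from the minimum at the reactant end of the path. On the two barriers: the blind forecast that the methyl member would have the lower barrier holds: the barrier in electronic energy above the minimum at the reactant end of the path at ωB97M-V/def2-TZVP//B3LYP-D3(BJ)/def2-SVP in the gas phase for the methyl member, 95.3 kcal/mol, is lower than that for the hydrogen member, 97.9 kcal/mol. From one member to the other, the calculation gives that the barrier in electronic energy above the minimum at the reactant end of the path at ωB97M-V/def2-TZVP//B3LYP-D3(BJ)/def2-SVP in the gas phase of the methyl member lies 2.6 kcal/mol below that of the hydrogen member. On the size of the gap: the blind forecast of 1.5 kcal/mol for the gap by which the methyl member would lie below the other, both barriers taken in electronic energy above the minimum at the reactant end of the path at ωB97M-V/def2-TZVP//B3LYP-D3(BJ)/def2-SVP in the gas phase, came out 1.1 kcal/mol too small, which counts as a hit.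

Now the transition states, starting with the new bond at N4. The calculation finds that C1-N4 at the transition state of the hydrogen member, 1.90 Å, and that bond at the transition state of the methyl member, 1.88 Å, are about the same. As for position along the path, the transition state is early in both members. For where the step ends, the calculation gives that the reaction energy in electronic energy between the minima at the two ends of the path at ωB97M-V/def2-TZVP//B3LYP-D3(BJ)/def2-SVP in the gas phase for the hydrogen member, 72.4 kcal/mol, and that for the methyl member, 72.2 kcal/mol, are about the same.

A check with the energies of the geometry's own method. The calculation gives a 102.5 kcal/mol barrier in electronic energy above the minimum at the reactant end of the path at B3LYP-D3(BJ)/def2-SVP in the gas phase for the hydrogen member. Beside it stands a 100.2 kcal/mol barrier in electronic energy above the minimum at the reactant end of the path at B3LYP-D3(BJ)/def2-SVP in the gas phase for the methyl member.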